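The forecaster could see the structures, the bonds that change, the level and the medium. Energies, distances and bond orders stayed hidden from it. The step it looked at, as drawn: `C[Si](C)(C)[C@@H:9]([CH2:7][CH:4]=[CH2:6])[C:1](F)=[CH2:8]>>C[Si](C)(C)/[CH:9]=[C:1](/F)[CH2:8][CH2:6][CH:4]=[CH2:7]`. As drawn, from left to right, this step is a Cope rearrangement.

Reading the left side atom by atom, for my own later use. C9 carries the trimethylsilyl group and a hydrogen, and it is bonded to C7 and to C1. C1 carries the fluorine and is double-bonded to C8. C7 is a methylene joined to C4, and C4 is double-bonded to C6, a methylene end. So the carbon chain runs C6, C4, C7, C9, C1, C8, with a double bond at each end and C7-C9 in the middle. On the right side C6-C8 is a new bond and C7-C9 is lost. C4-C7 rises to a double bond and C6-C4 drops to a single bond. C9-C1 rises to a double bond and C1-C8 drops to a single bond. In the product C9 still holds the silyl group, C1 still holds the fluorine, and C6 and C8 are two neighbouring methylene groups.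

The forecaster pictured one pericyclic shift through a six-membered array of carbons. The forecaster assumed that the two allyl halves would lie eclipsed in the boat. It reasoned that this eclipsing and an antibonding contact should make the boat dearer than the chair, though it mistakenly placed that contact between the terminal lobes, when it lies between the central carbons of the two halves, C4 and C1. The forecaster reasoned from the bare hydrocarbon and thought that the boat would add to that parent's barrier. The forecaster argued that the trimethylsilyl group on C9 would weaken the adjacent C7-C9 bond. It expected that group to trim the barrier a little. The forecaster judged that the fluorine on C1 would have little net effect. It also expected the breaking bond to be stretched further than the forming one at the transition state. The forecaster concluded that the transition state would be symmetric and roughly midway along the path. It guessed a figure for the barrier and a length for each of the two bonds.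

On to the calculation. What follows is free energy (harmonic, 1 atm) at ωB97X-D/def2-TZVP on geometries from B3LYP-D3(BJ)/def2-SVP in the gas phase, with each barrier counted from the minimum at the reactant end of the path, wherever nothing else is named. The transition state computed for this step is a boat. The path has a single stage. The climb comes out as a barrier of 43.3 kcal/mol above the minimum at the reactant end of the path, in free energy (harmonic, 1 atm) at ωB97X-D/def2-TZVP//B3LYP-D3(BJ)/def2-SVP in the gas phase. The blind forecast of 38.0 kcal/mol for the barrier in free energy (harmonic, 1 atm) above the minimum at the reactant end of the path at ωB97X-D/def2-TZVP//B3LYP-D3(BJ)/def2-SVP in the gas phase turned out 5.3 kcal/mol too low. The step as drawn carries a reaction energy that comes to -2.2 kcal/mol between the minima at the two ends of the path, in free energy (harmonic, 1 atm) at ωB97X-D/def2-TZVP//B3LYP-D3(BJ)/def2-SVP in the gas phase.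

Now the geometry, starting with the forming bond. The path closes with a C6-C8 distance of 1.55 Å at the product end of the path, and the saddle point has a C6-C8 distance of 2.20 Å at the transition state. The forecast of 2.15 Å for C6-C8 turned out 0.05 Å too short, which counts as a hit. The bond that breaks starts from a C7-C9 distance of 1.54 Å at the reactant end of the path, and the saddle point has a C7-C9 distance of 2.20 Å at the transition state. The forecast of 2.30 Å for C7-C9 turned out 0.10 Å too long, which counts as a hit. C6-C8 at the transition state, 2.20 Å, and C7-C9, 2.20 Å, are about the same.

Next come the electrons, and a note on definitions: the bond orders are of Wiberg's kind, in the IAO basis and the charges are IAO charges, at B3LYP-D3(BJ)/def2-SVP. At the two ends of the forming bond, the calculation sets a charge of -0.29 e on C6 at the reactant end of the path beside a charge of -0.25 e on C6 at the transition state. The other end has a charge of -0.38 e on C8 at the reactant end of the path beside a charge of -0.31 e on C8 at the transition state.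

The saddle point itself has C6-C8 with a bond order of 0.40 and C7-C9 with a bond order of 0.41. On the C4 side of the chain, the same structure has C4-C7 with a bond order of 1.46 and C6-C4 with a bond order of 1.48. On the C1 side it has C9-C1 with a bond order of 1.40 and C1-C8 with a bond order of 1.44. How far have the two main bonds come? C6-C8 has made 41% of its change in bond order, and C7-C9 has made 58% of its change in bond order. On average the two forming and breaking bonds stand at 49% of their change in bond order. The pair also comes with a synchronicity of 0.82 at the transition state. As for the look of the saddle point, the blind forecast that the transition state would be central holds: the saddle point is central.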